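Two bonds have to be made in `N#C[C:9]#[N+:3][O-:6].CO/[CH:7]=[CH:1]/C#N>>CO[C@H:7]1[O:6][N:3]=[C:9](C#N)[C@@H:1]1C#N`: C9-C1 and O6-C7. No atom leaves either partner, and what gives way is multiple bonding: C9-N3 drops to a double bond, and C1-C7 drops to a single bond. In `N#C[C:9]#[N+:3][O-:6]`, a nitrile oxide, the chain runs from C9 through N3 to O6, with a triple bond between C9 and N3, a formal positive charge on N3 and a formal negative charge on O6. C9 also carries a cyano group. In `CO/[CH:7]=[CH:1]/C#N` each alkene carbon carries one hydrogen: C7 bears the methoxy group and C1 bears a cyano group. The two ends of the chain, C9 and O6, take up the new bonds, while N3 between them gains none. Each alkene carbon receives one new bond, so the chain of C9, N3 and O6 and the pair C7 and C1 close into one ring. Counting round the ring of `CO[C@H:7]1[O:6][N:3]=[C:9](C#N)[C@@H:1]1C#N` gives five atoms: C7, O6, N3, C9 and C1. The pairing as drawn places O6 on the methoxy-bearing carbon, which holds two oxygens in the product, and C9 on the cyano-bearing carbon, which puts the two cyano groups on the neighbouring ring atoms C9 and C1. The formal charges are gone in the product, where N3 is neutral and joined to C9 by a double bond. At the saddle point of this step the reacting atoms form a ring of five atoms. How high that saddle point stands is the next question. Energies are electronic, at B3LYP-D3(BJ)/def2-SVP; the barrier is counted from the complex of the two partners; each number in a solvent rests on single points at the gas-phase geometries and is set against the gas phase; 0.5 kcal/mol or less counts as about the same. The cycloaddition of the two partners faces a barrier of 15.8 kcal/mol in the gas phase. The conductor-like model lowers the barrier by 1.8 kcal/mol in acetonitrile and lowers it by 0.9 kcal/mol in toluene. SMD lowers the barrier by 1.8 kcal/mol in acetonitrile and leaves it unchanged to the tenth of a kcal/mol in toluene: the second counts as about the same as in the gas phase. The methyl group on oxygen and both cyano groups take no part in the bond changes as drawn. Between the conductor-like model and SMD the barrier differs most for toluene: by 0.9 kcal/mol, SMD's being the higher. The charges are IAO charges. The labelled atoms are C9, N3 and O6 of the nitrile oxide and C7 and C1 of the alkene, where C9-C1 and O6-C7 form, C9-N3 drops to a double bond and C1-C7 drops to a single bond. At the transition state the labelled atoms bear 0.11 e less charge, signs aside, than at the reactant end of the path. Of every 100 steps computed alike whose labelled atoms bear over 0.10 e less charge, signs aside, at the transition state, acetonitrile in the conductor-like model lowers the barrier in 31, leaves it about the same in 36 and raises it in 33: this step is one of the 31 with the lower barrier; in SMD acetonitrile lowers this step's barrier.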